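The first thought on seeing `CO[C:6]([CH:9]=[CH2:1])=[CH2:8].CO/[CH:3]=[CH:2]/C=O>>CO[C:6]1=[CH:9][CH2:1][C@H:2](C=O)[C@@H:3](OC)[CH2:8]1` is of a ring of six carbons closing from two open chains. As drawn, from left to right, this step is a Diels-Alder reaction. Partner A is `[CH2:1]=[CH:9][C:6](=[CH2:8])OC`, which bears C1, C6, C8 and C9, and partner B is `CO/[CH:3]=[CH:2]/C=O`, which bears C2 and C3. In partner A, C6 carries a methoxy group and is bonded to the methylene end C8 and to C9, and C9 is bonded to the other methylene end, C1. In partner B, C2 carries the formyl group and C3 carries a methoxy group. Two bonds form, C1-C2 and C8-C3. C9-C6 rises to a double bond. C1-C9 drops to a single bond, C6-C8 drops to a single bond, and C2-C3 drops to a single bond.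

From these structures alone, the forecaster reasoned that the methoxy group on C6 should donate electron density into partner A and concentrate its highest occupied orbital on C8. C8 would then be the nucleophilic end of partner A. The formyl group on C2 should withdraw electron density and would normally make C3 the electrophilic site. The methoxy group on C3 should push density back onto the double bond, and the forecaster concluded that partner B would be less electron poor than a partner without that group. The forecaster expected C8-C3 to be more advanced than C1-C2 at the transition state. The forecaster thought that the methoxy group on C3 should moderate this difference, and that the two distances should not lie wildly apart. The forecaster argued that the methoxy group on C3 should push the barrier up, while the methoxy group on C6 should keep it from becoming prohibitive. The forecaster judged that bond formation would be incomplete at the transition state, and that this point should lie early on the path.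

The product sets the scale for the two new bonds, with a C1-C2 distance of 1.55 Å at the product end of the path and a C8-C3 distance of 1.55 Å. The optimised saddle point has a C1-C2 distance of 2.78 Å at the transition state. The forecast of 2.50 Å for C1-C2 was 0.28 Å too short. Across the other gap stands a C8-C3 distance of 1.86 Å. The forecast of 2.18 Å for C8-C3 was 0.32 Å too long.

Distances alone leave open how far each bond has travelled, and for that question bond orders are Wiberg bond orders in the IAO basis and charges are IAO charges, at B3LYP-D3(BJ)/def2-SVP. The bond order of C8-C3 at the transition state, 0.58, is larger than that of C1-C2, 0.17. Expressed as progress, C1-C2 has made 18% of its change in bond order at the transition state, and C8-C3 has made 59% of its change in bond order. On average the two forming bonds stand at 39% of their change in bond order. The calculation assigns the pair a synchronicity of 0.47 at the transition state. The blind forecast that the transition state would be early holds: this is an early transition state.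

The bonds of the old skeleton belong to the same structure, which has C9-C6 with a bond order of 1.25 at the transition state and C6-C8 with a bond order of 1.29. The two remaining bonds stand at C1-C9 with a bond order of 1.67 and C2-C3 with a bond order of 1.26.

What motion carries the structure across the saddle? The computed vibrations include a single imaginary frequency of 431i cm-1. Of the stretching of the two forming bonds in the imaginary mode, C8-C3 makes up 88%. Along the path the bonds change in one stage, and along the path C8-C3 changes before C1-C2.

Electrons also pass between the molecules on the way up. Partner A offers the HOMO of partner A at -6.0 eV at B3LYP-D3(BJ)/def2-SVP, and partner B offers the LUMO of partner B at -1.4 eV at B3LYP-D3(BJ)/def2-SVP. The gap from the HOMO of partner A to the LUMO of partner B at B3LYP-D3(BJ)/def2-SVP, 4.7 eV, is smaller than the gap from the HOMO of partner B to the LUMO of partner A at B3LYP-D3(BJ)/def2-SVP, 6.0 eV. At the saddle point, partner A has given up 0.23 e of charge at the transition state, and partner B has taken up 0.23 e of charge at the transition state.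

The remaining question is one of energy. What follows is electronic energy at ωB97M-V/def2-TZVP on geometries from B3LYP-D3(BJ)/def2-SVP in the gas phase, with each barrier counted from the separated molecules, wherever nothing else is named. The path computed for this step runs through the exo saddle point. Bending each molecule into its shape at the saddle point has a price: the electronic distortion energy of partner B at B3LYP-D3(BJ)/def2-SVP in the gas phase, 19.9 kcal/mol, is larger than that of partner A, 16.6 kcal/mol. Contact between the bent molecules brings an electronic interaction energy of -21.0 kcal/mol between the two distorted partners at the transition state at B3LYP-D3(BJ)/def2-SVP in the gas phase. The step as a whole has a -38.0 kcal/mol reaction energy at ωB97M-V/def2-TZVP//B3LYP-D3(BJ)/def2-SVP in the gas phase, in electronic energy, between the separate, relaxed molecules of the two sides. The climb comes out as a 15.4 kcal/mol barrier at B3LYP-D3(BJ)/def2-SVP in the gas phase, in electronic energy, above the separated molecules. Next stands a 23.3 kcal/mol barrier at ωB97M-V/def2-TZVP//B3LYP-D3(BJ)/def2-SVP in the gas phase, in electronic energy, above the separated molecules. The blind forecast of 21.0 kcal/mol for the barrier in electronic energy above the separated molecules at ωB97M-V/def2-TZVP//B3LYP-D3(BJ)/def2-SVP in the gas phase was 2.3 kcal/mol too low.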